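Which ring of atoms holds the bond changes in `N#C[c:2]1[cH:9][cH:3]o[cH:5]1.C[C:8](c1ncco1)=[S:6]>>C[C@:8]1(c2ncco2)[C@H:3]2O[C@H:5]([C:2](C#N)=[CH:9]2)[S:6]1`?

As drawn, from left to right, this step is a hetero-Diels-Alder reaction of a diene with a thiocarbonyl compound.

At the exo saddle point the reacting atoms form a ring of six atoms, running from C3 through C9, C2, C5 and S6 to C8, and from C8 back to C3.

What are the two molecules? The diene is a furan. C3 and C5 are the two ring carbons bonded to the ring oxygen, C9 and C2 stand between them, and the double bonds are drawn as C3-C9 and C2-C5. C2 carries a cyano group, while C3, C9 and C5 each carry a hydrogen. The other molecule is a thioketone. C8 is double-bonded to S6 and carries a methyl group and an oxazole ring, attached through the oxazole carbon between its nitrogen and its oxygen.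

Which atoms are joined? C3-C8 forms between a furan carbon and the thiocarbonyl carbon, and C5-S6 forms between the other furan carbon and sulfur.

What happens to the bonds already there? C3-C9 drops to a single bond, C2-C5 drops to a single bond, and C8-S6 drops to a single bond. C9-C2 rises to a double bond.

What is new in the product? The ring oxygen now bridges C3 and C5, which are also linked through C8 and S6. C3 bears a hydrogen, the oxygen, C9 and C8; C5 bears a hydrogen, the oxygen, C2 and S6. C8 bears the methyl group, the oxazole ring, C3 and S6.

One level throughout, B3LYP-D3(BJ)/def2-SVP, geometries and harmonic frequencies included; 298.15 K, ideal gases at 1 atm each; in this class two molecules meet at the saddle point; each barrier is taken from the separated molecules.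

Zero-point energy, thermal enthalpy and entropy all change on the way up; the first two changes, and minus the temperature times the third, make the electronic barrier a free energy of activation.

A barrier of 24.8 kcal/mol in free energy stands beside this step's electronic barrier of 10.1 kcal/mol: the correction is +14.7 kcal/mol.

By itself the entropy term is +14.2 kcal/mol: two molecules that moved freely are one unit at the saddle point, and that motion is now vibration.

The corrections of 148 counted steps of the class have a median of +14.7 kcal/mol; four fifths lie from +13.8 kcal/mol to +15.8 kcal/mol; the step told here lies inside that range.

A margin of 1.1 kcal/mol around the electronic barrier plus 14.7 kcal/mol took in at least four in five of these steps: keep it for a further step.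

For this step the sum is 24.8 kcal/mol, the computed barrier 24.8 kcal/mol: a gap of 0.0 kcal/mol, inside the margin.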